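The bromo member: `CCC[NH2+:4][BH3-:7].C[C@@H](Br)[CH:8]=[O:3]>>CCC[NH:4][BH2:7].C[C@@H](Br)[CH2:8][OH:3]`. The fluoro member: `CCC[NH2+:4][BH3-:7].C[C@H](F)[CH:8]=[O:3]>>CCC[NH:4][BH2:7].C[C@H](F)[CH2:8][OH:3]`. The two reactions shown share their class: either one, taken from left to right as drawn, is a transfer of two hydrogens from an amine borane to a carbonyl group.

One group differs: the bromo member has a bromine atom where the fluoro member has a fluorine atom. In each member that halogen stands on the carbon bonded to C8, so it sits next to an atom whose bonds change, and it has this place on both sides of the arrow. The carbon bearing it has no bond among those that form or break.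

Left-hand side, for each member: an amine borane with a propyl chain on N4, plus an aldehyde with C8 as its carbonyl carbon and O3 as its carbonyl oxygen. N4 has a formal positive charge and B7 a formal negative charge; H4 sits on N4 and H7 on B7.

Right-hand side: a neutral molecule with the propyl chain on N4 and with N4 still joined to B7, plus a primary alcohol that carries the halogen. N4 now has one hydrogen and B7 two.

The bond changes are the same in both members. Two bonds are new: H4-O3 forms and H7-C8 forms. Two are gone: H4-N4 breaks and B7-H7 breaks. C8-O3 drops to a single bond.

At neither level is a structure relaxed again: reactants and products stand as optimised at B3LYP-D3(BJ)/def2-SVP; for both members the reaction energy is taken between the separate, relaxed molecules of the two sides, right-hand side less left-hand side; which member has the lower, that is the more negative, reaction energy is said only for differences above 1.0 kcal/mol; the four reaction energies are electronic energies, computed for the gas phase. The bromo member has a reaction energy of -24.0 kcal/mol at B3LYP-D3(BJ)/def2-SVP, the fluoro member one of -25.1 kcal/mol, so that the fluoro member lies 1.1 kcal/mol lower. At ωB97M-V/def2-TZVP the reaction energy of the bromo member is -24.7 kcal/mol and that of the fluoro member -25.5 kcal/mol; with a difference of 0.8 kcal/mol no lower member is named. The fluoro member's reaction energy less the bromo member's equals the energy of an exchange on paper, in which the fluoro member's reaction runs forwards and the bromo member's backwards. From B3LYP-D3(BJ)/def2-SVP to ωB97M-V/def2-TZVP, -0.7 kcal/mol is the shift of the bromo member's reaction energy and -0.4 kcal/mol that of the fluoro member's; the difference reads -1.1 kcal/mol at B3LYP-D3(BJ)/def2-SVP and -0.8 kcal/mol at ωB97M-V/def2-TZVP and so changes by 0.3 kcal/mol. In this class, where 271 pairs of 249 reactions are counted, 0.5 kcal/mol is the median size of a difference's change, 1.7 kcal/mol that of a reaction energy's shift; in eight pairs out of ten the change is 1.3 kcal/mol or less; ranking is possible at B3LYP-D3(BJ)/def2-SVP for 198 pairs: at ωB97M-V/def2-TZVP the ranking comes out the same in 183, opposite in none, too close to call in 15; that count includes this pair. Looking ahead to the next pair of this class, carry the difference at B3LYP-D3(BJ)/def2-SVP over unchanged; eight times out of ten the difference at ωB97M-V/def2-TZVP lies within 1.3 kcal/mol of that; the lower member stays the lower in 183 of 198 pairs that can be ranked; the 0.5 kcal/mol of a difference compares with 1.7 kcal/mol for a reaction energy on its own: at least double; whether either level is right in itself, these counts do not say. The rule, applied to this pair, misses by 0.3 kcal/mol, within the 1.3 kcal/mol allowed; at B3LYP-D3(BJ)/def2-SVP the lower reaction energy belongs to the fluoro member; at ωB97M-V/def2-TZVP the call is too close.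

How often such an estimate holds was counted on some computed cases of the class; for further cases it may hold less often.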